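Let us put the drawing up: `Cl[C:3]1=[CH:1]C[CH:8]=[CH:4]1.c1coc([C:5](c2ccco2)=[S:7])c1>>Cl[C:3]1=[CH:4][C@H:8]2C[C@@H:1]1[C:5](c1ccco1)(c1ccco1)[S:7]2`. Partner A is `Cl[C:3]1=[CH:1]C[CH:8]=[CH:4]1`, which bears C1, C3, C4 and C8, and partner B is `[S:7]=[C:5](c1ccco1)c1ccco1`, which bears C5 and S7. In partner A, a five-membered ring carries chlorine on C3, and C3 is bonded to C1, one of the two reacting carbons. The other reacting carbon, C8, has C4 next to it. C1 and C8 each carry one hydrogen, and a methylene group links them. In partner B, C5 carries two furan rings and is double-bonded to S7.

As drawn, from left to right, this step is a hetero-Diels-Alder reaction of a diene with a thiocarbonyl compound.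

Two bonds form, C1-C5 and C8-S7. C1-C3 drops to a single bond, C4-C8 drops to a single bond, C5-S7 drops to a single bond, and C3-C4 rises to a double bond. That leaves us with several open questions. Which partner gives electrons? Do the two new bonds advance in step, or does one of them run ahead? Where between the two ends does the transition state lie? How high is the climb, and where does the step end?

We start with the electrons. Setting the two orbital gaps side by side, we find that the gap from the HOMO of partner B to the LUMO of partner A at B3LYP-D3(BJ)/def2-SVP, 4.9 eV, is larger than the gap from the HOMO of partner A to the LUMO of partner B at B3LYP-D3(BJ)/def2-SVP, 3.5 eV. For the electron count and for the bonds, the bond orders are of Wiberg's kind, in the IAO basis and the charges are IAO charges, at B3LYP-D3(BJ)/def2-SVP. In the calculation, partner A has given up 0.13 e of charge at the transition state, and partner B has taken up 0.13 e of charge at the transition state.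

Now we look at the saddle point itself. The optimised structure has a single imaginary frequency of 312i cm-1 and 2.41 Å for C1-C5 and 2.22 Å for C8-S7 at the transition state. Beside these we write C1-C5 measuring 1.59 Å at the product end of the path and C8-S7 measuring 1.89 Å. Which new bond has come further? We see that C1-C5 has covered 31% of the way to its product bond order at the transition state, while C8-S7 has covered 57% of the way to its product bond order. Along the path C1-C5 lags behind C8-S7.

Does anything interrupt the path between the two ends? The path runs in one stage. And where does the saddle point lie? Here the two forming bonds have made 44% of their change in bond order on average at the transition state, and the transition state is central.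

That brings us to the energies. The setting, unless another is named: electronic energy with zero-point energy, ωB97M-V/def2-TZVP//B3LYP-D3(BJ)/def2-SVP, the gas phase, with a barrier measured from the separated molecules. The calculation gives an 8.1 kcal/mol barrier at ωB97M-V/def2-TZVP//B3LYP-D3(BJ)/def2-SVP in the gas phase, in electronic energy with zero-point energy, above the separated molecules. For the whole step, we write down a -21.9 kcal/mol reaction energy at ωB97M-V/def2-TZVP//B3LYP-D3(BJ)/def2-SVP in the gas phase, in electronic energy with zero-point energy, between the separate, relaxed molecules of the two sides.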